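Take the drawing in front of you: `C1C[C:6](=[O+:3][O-:8])C1.Fc1ccccc1C[SH:5]>>Fc1ccccc1C[S:5][C:6]1([O:3][OH:8])CCC1`. Start with what sits around the reacting atoms. One molecule holds a four-membered carbon ring. C6 is a member of that ring and carries O3, and O3 in turn carries O8, with a formal positive charge on O3 and a formal negative charge on O8. In the other molecule, S5 carries H5 and a methylene group, and that methylene stands on a benzene ring with a fluorine on the neighbouring ring carbon.

As drawn, from left to right, this step is an addition of the S-H bond of a single thiol molecule across a carbonyl oxide, computed in the gas phase. Let us name the players: partner A is `[O-:8][O+:3]=[C:6]1CCC1`, which bears O3, C6 and O8, and partner B is `Fc1ccccc1C[SH:5]`, which bears S5 and H5.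

Now read off the bonds. C6-S5 and O8-H5 form, S5-H5 breaks, and C6-O3 drops to a single bond. Do these changes pass through one saddle point or several? In the calculation, the path has a single stage. The saddle point has a single imaginary frequency of 369i cm-1, and its geometry shows 2.69 Å for C6-S5 and 1.50 Å for O8-H5 and 1.48 Å for S5-H5 at the transition state.

What moves in that mode? O8-H5 makes up 71% of the stretching of the three forming and breaking bonds in the imaginary mode, S5-H5 makes up 22% of the stretching of the three forming and breaking bonds in the imaginary mode, and C6-S5 makes up 8% of the stretching of the three forming and breaking bonds in the imaginary mode.

How far has each bond come? You need a yardstick here: the charges are IAO charges and the bond orders are of Wiberg's kind, in the IAO basis, at B3LYP-D3(BJ)/def2-SVP. The three forming and breaking bonds have made 21% of their change in bond order on average at the transition state, and this is an early transition state. What about the two bonds to H5? O8-H5 and S5-H5 are about equally far along at the transition state, and along the path O8-H5 and S5-H5 change together.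

Does charge pass between the partners? At the saddle point you find a net charge of 0.01 e on partner A at the transition state and a net charge of -0.01 e on partner B at the transition state.

Now for energies. The setting, unless another is named: electronic energy, ωB97M-V/def2-TZVP//B3LYP-D3(BJ)/def2-SVP, the gas phase, with a barrier measured from the complex of the two partners. What does it cost to bend each partner into shape? The electronic distortion energy of partner A at B3LYP-D3(BJ)/def2-SVP in the gas phase, 6.7 kcal/mol, is larger than that of partner B, 4.4 kcal/mol. Next comes an electronic interaction energy of -25.0 kcal/mol between the two distorted partners at the transition state at B3LYP-D3(BJ)/def2-SVP in the gas phase.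

So how high is the barrier? The calculation gives a barrier of 3.9 kcal/mol above the complex of the two partners, in electronic energy at ωB97M-V/def2-TZVP//B3LYP-D3(BJ)/def2-SVP in the gas phase. And where does the step end? The path closes with a -39.4 kcal/mol reaction energy between the minima at the two ends of the path, in electronic energy at ωB97M-V/def2-TZVP//B3LYP-D3(BJ)/def2-SVP in the gas phase.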